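The forecaster saw the structures and the bonds that change, and it saw no number of any calculation. It had to judge the barrier and the saddle point from the drawing alone. The reaction as drawn is `COC(=O)[C:5](C)=[N+:7]=[N-:3].CCOC(=O)C[C:2]#[CH:4]>>CCOC(=O)C[C:2]1=[CH:4][C@:5](C)(C(=O)OC)[N:7]=[N:3]1`.

As drawn, from left to right, this step is a 1,3-dipolar cycloaddition of a diazo compound to an alkyne.

Partner A is `COC(=O)[C:5](C)=[N+:7]=[N-:3]`, which bears N3, C5 and N7, and partner B is `[CH:4]#[C:2]CC(=O)OCC`, which bears C2 and C4. C5 carries a methyl group and a methyl ester group, and N3 is the terminal nitrogen of the diazo unit. C4 is the terminal alkyne carbon. C2 is the internal alkyne carbon, and it bears a methylene group that carries the ethyl ester. C5-C4 and N3-C2 are the two bonds that form, and they close a ring of five atoms.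

How high a barrier should a reader of these structures look for? The forecaster reasoned that the ester group on C5 would make the dipole a poorer donor. The forecaster judged that the ester group of the alkyne would act only weakly through induction. The forecaster concluded that neither partner would offer a matched donor-acceptor pairing. The forecaster inferred its figure for the barrier from that mismatch.

What lengths should the two forming bonds have at the saddle point? The forecaster expected C4 to be the more accessible end of the alkyne and the more electron-rich one. The forecaster reasoned that C5-C4 would therefore be the shorter distance, and that N3-C2 would be the longer one.

What should the transition state look like as a whole? The forecaster reasoned that both forming bonds would still be long beside their final ring lengths, and that the alkyne would have only begun to bend. The forecaster concluded that the transition state would be early.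

What shape does the path take in the calculation? The path runs in one stage.

How high is the climb? The level is ωB97M-V/def2-TZVP//B3LYP-D3(BJ)/def2-SVP in the gas phase, the energies are given in electronic energy and a barrier is counted from the separated molecules, unless something else is named. In the calculation, with the saddle point and the minima on both sides kept as optimised at B3LYP-D3(BJ)/def2-SVP, the barrier in electronic energy above the separated molecules in the gas phase comes to 12.2 kcal/mol at B3LYP-D3(BJ)/def2-SVP, 12.1 kcal/mol at PBE0-D3(BJ)/def2-SVP, 16.0 kcal/mol at PBE0-D3(BJ)/def2-TZVP, 18.8 kcal/mol at ωB97X-D/6-311+G(d,p) and 17.6 kcal/mol at ωB97M-V/def2-TZVP. The blind forecast of 18.0 kcal/mol for the barrier in electronic energy above the separated molecules at ωB97M-V/def2-TZVP//B3LYP-D3(BJ)/def2-SVP in the gas phase was 0.4 kcal/mol too high, which counts as a hit. For the step from end to end, the computed energies give a -51.7 kcal/mol reaction energy between the separate, relaxed molecules of the two sides, in electronic energy at ωB97M-V/def2-TZVP//B3LYP-D3(BJ)/def2-SVP in the gas phase.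

Where do the two forming bonds stand at the saddle point? The optimised structure has C5-C4 measuring 2.19 Å at the transition state. The forecast of 2.25 Å for C5-C4 was 0.06 Å too long, which counts as a hit. Next comes C5-C4 measuring 1.50 Å at the product end of the path.

The nitrogen end of the new ring is the next question. Here the saddle point shows N3-C2 measuring 2.27 Å at the transition state. The forecast of 2.48 Å for N3-C2 was 0.21 Å too long. Then there is N3-C2 measuring 1.44 Å at the product end of the path.

What does it cost to bend the two molecules into that arrangement? The electronic distortion energy of partner A at B3LYP-D3(BJ)/def2-SVP in the gas phase, 22.6 kcal/mol, is larger than that of partner B, 11.5 kcal/mol. Against this stands an electronic interaction energy of -21.8 kcal/mol between the two distorted partners at the transition state at B3LYP-D3(BJ)/def2-SVP in the gas phase.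

One question is left: what does the saddle point look like in its bonds? Charges are IAO charges and bond orders are Wiberg bond orders in the IAO basis, at B3LYP-D3(BJ)/def2-SVP. The forming bonds appear as C5-C4 with a bond order of 0.32 at the transition state and N3-C2 with a bond order of 0.28. Among the bonds already present, the calculation has C5-N7 with a bond order of 1.23, C4-C2 with a bond order of 2.51 and N7-N3 with a bond order of 2.27. C5-C4 has made 32% of its change in bond order, and N3-C2 has made 26% of its change in bond order. The pair shows a synchronicity of 0.91 at the transition state. The two forming bonds have made 29% of their change in bond order on average at the transition state. The blind forecast that the transition state would be early holds: the transition state is early.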